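`C=C[C:8]([CH:5]=[CH2:6])=[O:7].C1C[CH:3]=[CH:4]1>>C=C[C:8]1=[CH:5][CH2:6][C@H:4]2CC[C@H:3]2[O:7]1`

`C1CC1[C:8]([CH:5]=[CH2:6])=[O:7].C1C[CH:3]=[CH:4]1>>C1CC1[C:8]1=[CH:5][CH2:6][C@H:4]2CC[C@H:3]2[O:7]1`

Read from left to right, both reactions drawn here are of one class: each is a hetero-Diels-Alder reaction of a heterodiene with an alkene.

Common to the vinyl member and the cyclopropyl member are the alkene, the four heterodiene atoms and the bonds that change. The alkene in each is cyclobutene, a four-membered ring whose double bond joins C3 and C4. The heterodiene in each belongs to a vinyl ketone: O7 is double-bonded to C8, C8 is singly bonded to C5, and C5 is double-bonded to C6. In the vinyl member the ketone is divinyl ketone, and in the cyclopropyl member it is cyclopropyl vinyl ketone. Two bonds form, C6-C4 and O7-C3, and no bond breaks. C8-O7, C6-C5 and C4-C3 each drop to a single bond, and C5-C8 rises to a double bond. The one group that is changed is the substituent on C8: a vinyl group in the vinyl member, a cyclopropyl group in the cyclopropyl member. C8 takes part in neither new bond, and it is bonded directly to O7, which does. Each product holds a six-membered ring of O7, C8, C5, C6, C4 and C3, with a double bond between C8 and C5, fused along C3-C4 to the four-membered ring of cyclobutene. C8 carries the changed group in each product.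

Either member's barrier starts from the separated molecules; gaps of 1.0 kcal/mol or less are left uncalled; each structure is the one optimised at B3LYP-D3(BJ)/def2-SVP, whatever the level of its energy; all barriers here are electronic energies in the gas phase. The members are compared by their exo transition states, and the endo ones are left out.

The vinyl member's barrier stands at 12.9 kcal/mol and the cyclopropyl member's at 14.9 kcal/mol at B3LYP-D3(BJ)/def2-SVP; between the two lies a gap of 2.0 kcal/mol, the vinyl member being the lower.

At B3LYP-D3(BJ)/def2-TZVP one finds a barrier of 16.0 kcal/mol for the vinyl member and of 18.6 kcal/mol for the cyclopropyl member; the gap is 2.6 kcal/mol, and the lower barrier is the vinyl member's.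

Between B3LYP-D3(BJ)/def2-SVP and B3LYP-D3(BJ)/def2-TZVP the two barriers move by +3.1 kcal/mol (the vinyl member) and +3.7 kcal/mol (the cyclopropyl member); the gap, the cyclopropyl member's barrier less the vinyl member's, goes from +2.0 kcal/mol to +2.6 kcal/mol: a move of 0.6 kcal/mol.

Among 110 counted pairs that 138 reactions of the class form, barriers move by 3.7 kcal/mol in the median, gaps by 0.3 kcal/mol, each taken without its sign; in eight of ten pairs the gap moves by 0.6 kcal/mol at most; where the gap is called at B3LYP-D3(BJ)/def2-SVP, in 65 pairs, the order holds at B3LYP-D3(BJ)/def2-TZVP in 63, turns in none and is too close to call in 2; this pair is among those counted.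

Turning to a further pair of the class, the gap at B3LYP-D3(BJ)/def2-SVP carries over to B3LYP-D3(BJ)/def2-TZVP as it is, within 0.6 kcal/mol in eight cases of ten; a barrier by itself moves by 3.7 kcal/mol in the median, at least twice as far as a gap (0.3 kcal/mol); none of these numbers says how accurate either level is.

For this pair the gap's move is 0.6 kcal/mol: within the 0.6 kcal/mol of eight in ten; the order of the two holds, with the vinyl member the lower at B3LYP-D3(BJ)/def2-SVP as at B3LYP-D3(BJ)/def2-TZVP.

How often such an estimate holds was counted on some computed cases of the class; for further cases it may hold less often.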